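The forecaster had the drawn structures, the bonds that change, and the level and medium of the calculation. It had no energy, no optimised geometry and no bond order.

What do the structures show? The whole reaction is `[H]/[N:2]=[C:6](N)/[C:3](C)=[CH:8]\C.C[CH3:7]>>C[CH:8]([C:3](C)=[C:6](N)[NH2:2])[CH2:7]C`, and partner A is `C[CH3:7]`, which bears C7 and H7, and partner B is `[H]/[N:2]=[C:6](N)/[C:3](C)=[CH:8]\C`, which bears N2, C3, C6 and C8. H7 leaves C7 and goes to the imine nitrogen N2, and C7 is joined to C8, the outer carbon of the carbon-carbon double bond. C6 bears an amino group. C3 and C8 each bear a methyl group. The reacting atoms H7, C7, C8, C3, C6 and N2 form a ring of six atoms at the transition state.

How high should the climb be? The forecaster reasoned that the carbon-hydrogen bond of the alkane is strong and unpolarised. It reasoned that C7 has neither a heteroatom nor a pi system to support a partly broken bond. To the forecaster the imine nitrogen was a reasonable place for the hydrogen to land, and it thought that the amino group on C6 would help C8 to take up the alkyl carbon. It expected the methyl groups to get somewhat in the way of the new carbon-carbon bond. The forecaster concluded that nothing would reduce the cost of cleaving a saturated carbon-hydrogen bond in a cyclic transfer, so it expected a very high barrier.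

What should the transition state look like? The forecaster expected the hydrogen to be caught between carbon and nitrogen, with C7-H7 clearly stretched and N2-H7 still longer than a finished bond. It expected some release of energy in the reaction. The forecaster judged that this release and the very high barrier would together give a central transition state.

Where is the hydrogen at the saddle point? The optimised structure has a C7-H7 distance of 1.52 Å at the transition state, against a C7-H7 distance of 1.10 Å at the reactant end of the path. For this breaking bond, the blind forecast of 1.42 Å for C7-H7 at the transition state is 0.10 Å shorter than the calculated value and counts as a hit.

The nitrogen side comes next. The same structure shows an N2-H7 distance of 1.21 Å, and the path ends with an N2-H7 distance of 1.01 Å at the product end of the path. The blind forecast of 1.32 Å for N2-H7 at the transition state is 0.11 Å longer than the calculated value and counts as a hit.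

How far have the bonds come? A word on the measure: bond orders are Wiberg bond orders in the IAO basis and charges are IAO charges, at B3LYP-D3(BJ)/def2-SVP. By that measure, C7-H7 has covered 64% of the way to its product bond order at the transition state, and N2-H7 has covered 60% of the way to its product bond order. For the carbon-carbon bond, C8-C7 has covered 32% of the way to its product bond order. Over all of them, the three forming and breaking bonds have made 52% of their change in bond order on average. On the place of the saddle point along the path, the blind forecast that the transition state would be central holds: the saddle point is central.

What does the climb cost? The convention is this: unless something else is named, an energy here is an electronic energy at M06-2X/def2-TZVP on geometries from B3LYP-D3(BJ)/def2-SVP in the gas phase, and a barrier is counted from the complex of the two partners. The calculation finds a barrier of 55.8 kcal/mol in electronic energy above the complex of the two partners at M06-2X/def2-TZVP//B3LYP-D3(BJ)/def2-SVP in the gas phase. As to that height, the blind forecast of 58.0 kcal/mol for the barrier in electronic energy above the complex of the two partners at M06-2X/def2-TZVP//B3LYP-D3(BJ)/def2-SVP in the gas phase lies 2.2 kcal/mol over the calculated value.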